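`O=[S:7]1(=O)[CH2:1][CH:10]=[CH:8][CH:6]=[C:2](Br)[CH2:4]1`

In the seven-membered ring of the reactant, S7 carries two oxygens and has a methylene carbon on each side, C1 and C4, while C2, the ring neighbour of C4, bears a bromine. The step as drawn is `O=[S:7]1(=O)[CH2:1][CH:10]=[CH:8][CH:6]=[C:2](Br)[CH2:4]1>>O=[S:7]=O.Br[C:2](/[CH:6]=[CH:8]\[CH:10]=[CH2:1])=[CH2:4]`.

As drawn, from left to right, this step is a cheletropic loss of sulfur dioxide from a 2,7-dihydrothiepine 1,1-dioxide to a hexa-1,3,5-triene whose middle double bond is cis along the chain.

Inside the ring, C10-C8 and C6-C2 are drawn as double bonds, linked through the single bond C8-C6; C1 is attached to C10, and C4 is attached to C2. Two bonds break, both at sulfur: C1-S7 breaks and C4-S7 breaks. S7 leaves the ring with its two oxygens as `O=S=O`. The carbons form an open chain of six, `[CH2:1]=[CH:10]/[CH:8]=[CH:6]\[C:2](=[CH2:4])Br`. In this chain C1-C10 rises to a double bond, C8-C6 rises to a double bond and C2-C4 rises to a double bond, while C10-C8 drops to a single bond and C6-C2 drops to a single bond. C1 and C4 are now the two methylene ends of the chain.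

In this class one molecule passes through the saddle point; level, geometries and harmonic frequencies: B3LYP-D3(BJ)/def2-SVP, gas phase; both barriers count from the reactant at its lowest located minimum. The energy that vibrations keep at absolute zero, the zero-point energy, differs between starting point and saddle point: that difference is added to the electronic barrier. In electronic energy the barrier is 19.6 kcal/mol, with zero-point energy 16.9 kcal/mol: this step's correction comes to -2.7 kcal/mol. 109 steps counted for the class: a median correction of -2.7 kcal/mol, four in five between -3.0 kcal/mol and -2.5 kcal/mol; this step's correction lies inside that range. With only the electronic barrier of a further step in hand: take off 2.7 kcal/mol, keep 0.3 kcal/mol as margin; at least four of five counted steps lay inside. Applied here the rule yields 16.9 kcal/mol, the calculation 16.9 kcal/mol; that leaves 0.0 kcal/mol, which is inside the margin. With the geometries unchanged, a better level, ωB97M-V/def2-TZVP, gives this step an electronic barrier of 36.2 kcal/mol.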